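I start with what the drawings show. The diene `Cl[C:5]1=[CH:9][CH:8]=[CH:3]CC1` is a six-membered ring, and chlorine sits on C5, one end of the conjugated chain C5, C9, C8, C3. The other end, C3, carries only hydrogen and a ring methylene. The alkene `[CH2:1]=[CH:6]C(N)=O` has a primary amide group on C6, and C1 is a plain methylene end.

Now the product, `NC(=O)[C@@H:6]1[CH2:1][C@:5]2(Cl)[CH:9]=[CH:8][C@H:3]1CC2`. C5 is joined to C1, and C3 is joined to C6. Two bonds form: C5-C1 forms and C3-C6 forms. I check the rest. C9-C8 rises to a double bond. C5-C9 drops to a single bond. C8-C3 drops to a single bond. C1-C6 drops to a single bond. The chlorine ends up on a bridgehead carbon, and the amide sits on the carbon next to the other bridgehead.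

At the saddle point the reacting atoms form a ring of six atoms. The amide carbonyl group is s-cis to the C1-C6 double bond and the approach is endo.

How high is the barrier? And how does the number depend on the level that is named with it? I need a convention before any energy: the level is B3LYP-D3(BJ)/def2-SVP in the gas phase and the energies are given in electronic energy, unless something else is named; a barrier is counted from the separated molecules.

The geometry's own level comes up for the climb with an 11.1 kcal/mol barrier in electronic energy above the separated molecules at B3LYP-D3(BJ)/def2-SVP in the gas phase. For the whole step I note a reaction energy in electronic energy between the separate, relaxed molecules of the two sides at B3LYP-D3(BJ)/def2-SVP in the gas phase that comes to -36.7 kcal/mol.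

I keep the optimised structures as they are and go on by name, one at a time.

I begin with the other basis set. Here I read an 11.3 kcal/mol barrier in electronic energy above the separated molecules at B3LYP-D3(BJ)/6-31G(d)//B3LYP-D3(BJ)/def2-SVP in the gas phase. Against the starting level, in electronic energy in the gas phase, the change from B3LYP-D3(BJ)/def2-SVP to B3LYP-D3(BJ)/6-31G(d)//B3LYP-D3(BJ)/def2-SVP moves the barrier, counted from the separated molecules, by 0.2 kcal/mol, which counts as about the same.

Next in line. The calculation yields a 16.3 kcal/mol barrier in electronic energy above the separated molecules at ωB97X-D/def2-SVP//B3LYP-D3(BJ)/def2-SVP in the gas phase. Set beside the geometry's own level, in electronic energy in the gas phase, the change from B3LYP-D3(BJ)/def2-SVP to ωB97X-D/def2-SVP//B3LYP-D3(BJ)/def2-SVP raises the barrier, counted from the separated molecules, by 5.1 kcal/mol. The step itself has a reaction energy in electronic energy between the separate, relaxed molecules of the two sides at ωB97X-D/def2-SVP//B3LYP-D3(BJ)/def2-SVP in the gas phase that comes to -43.4 kcal/mol.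

One name remains. It comes with a 17.4 kcal/mol barrier in electronic energy above the separated molecules at M06-2X/def2-TZVP//B3LYP-D3(BJ)/def2-SVP in the gas phase. For the step there is a reaction energy in electronic energy between the separate, relaxed molecules of the two sides at M06-2X/def2-TZVP//B3LYP-D3(BJ)/def2-SVP in the gas phase that comes to -35.9 kcal/mol. As for the shift, in electronic energy in the gas phase, the change from B3LYP-D3(BJ)/def2-SVP to M06-2X/def2-TZVP//B3LYP-D3(BJ)/def2-SVP raises the barrier, counted from the separated molecules, by 6.3 kcal/mol.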